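I start with what is drawn. The diene is `Br[c:3]1[cH:2][cH:5][cH:9]o1`, a five-membered ring with one oxygen. Bromine sits on C3, next to that oxygen. C9, on the other side of the oxygen, carries only hydrogen. The partner is `CO/[CH:6]=[CH:4]/C#N`. Its C4 bears the cyano group and its C6 bears the methoxy group. C3-C4 forms and C9-C6 forms. The reacting atoms make a ring of six at the endo transition state. C3-C2 drops to a single bond, C5-C9 drops to a single bond, C4-C6 drops to a single bond, and C2-C5 rises to a double bond. The product is `CO[C@H]1[C@@H]2C=C[C@@](Br)(O2)[C@@H]1C#N`, with bromine on a bridgehead carbon.

Now an estimate from the structures alone. The forecaster reasoned that the furan ring is a reluctant diene. It reasoned that the cyano group pulls electrons out of the alkene, while the methoxy group was expected to push them back and dampen the effect. Bromine should not help the diene much, in the forecaster's view. A sluggish cycloaddition was expected. For the reaction energy, the forecaster argued that what the furan gives up should nearly cancel the gain from the new single bonds.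

I need a convention before any energy: unless something else is named, an energy here is an electronic energy at ωB97M-V/def2-TZVP on geometries from B3LYP-D3(BJ)/def2-SVP in the gas phase, and a barrier is counted from the separated molecules. For the saddle point I get a barrier of 26.5 kcal/mol in electronic energy above the separated molecules at ωB97M-V/def2-TZVP//B3LYP-D3(BJ)/def2-SVP in the gas phase. On the height of the climb, the blind forecast of 22.0 kcal/mol for the barrier in electronic energy above the separated molecules at ωB97M-V/def2-TZVP//B3LYP-D3(BJ)/def2-SVP in the gas phase lies 4.5 kcal/mol under the calculated value. The blind forecast of -10.0 kcal/mol for the reaction energy in electronic energy between the separate, relaxed molecules of the two sides at ωB97M-V/def2-TZVP//B3LYP-D3(BJ)/def2-SVP in the gas phase lies 0.2 kcal/mol over the calculated value and counts as a hit.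

Next, the kind of energy. With vibrations in their ground state, going from electronic energy to electronic energy with zero-point energy at B3LYP-D3(BJ)/def2-SVP in the gas phase moves the barrier, counted from the separated molecules, by 0.7 kcal/mol, which counts as about the same. The enthalpy of activation is the heat content of the saddle point minus that of the starting point, thermal terms included. Here going from electronic energy to enthalpy at B3LYP-D3(BJ)/def2-SVP in the gas phase moves the barrier, counted from the separated molecules, by 0.2 kcal/mol, which counts as about the same. Free energy is another matter: going from electronic energy to free energy (harmonic, 1 atm) at B3LYP-D3(BJ)/def2-SVP in the gas phase raises the barrier, counted from the separated molecules, by 14.1 kcal/mol. With the low modes treated after Grimme and the standard state changed, the same saddle point shows a barrier of 39.3 kcal/mol in free energy (low modes after Grimme, 1 M) above the separated molecules at ωB97M-V/def2-TZVP//B3LYP-D3(BJ)/def2-SVP in the gas phase.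

Then the starting point of the count. The two partners can form a complex, and that is a zero of its own. Counted from it, I find a barrier of 32.9 kcal/mol in electronic energy above the complex of the two partners at ωB97M-V/def2-TZVP//B3LYP-D3(BJ)/def2-SVP in the gas phase.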